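The case opens at the reactant end of the path, with the open-chain ylide `C/C=C\[CH-][N+]#CC(C)(C)C`. The step under discussion is drawn as `CC(C)(C)[C:1]#[N+:6][CH-:4]/[CH:5]=[CH:10]\[CH3:2]>>CC(C)(C)/[CH:1]=[N:6]/[CH:4]=[CH:5]\[CH:10]=[CH2:2]`. In the reactant, C1 carries the tert-butyl group and a triple bond to N6, which bears the positive formal charge. N6 is joined to C4, the carbon with the negative formal charge. From C4 the chain runs on to C5, a double bond joins C5 to C10, and C10 holds the methyl carbon C2, one of whose three hydrogens is H2. As drawn, from left to right, this step is a [1,6] shift of hydrogen from a methyl group, cis to the dipole on the far carbon of the vinyl group, to the nitrile carbon of a C-vinyl nitrile ylide, giving a 2-azatriene.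

The drawing names what has to happen. One bond forms, H2-C1, and one breaks, H2-C2, and H2 passes between the two ends of a chain of six atoms: C2, C10, C5, C4, N6 and C1. Along that chain, C2-C10 rises to a double bond, C5-C4 rises to a double bond, and C10-C5 drops to a single bond. On the product side C2 is a terminal methylene carbon, and C1 is joined to N6 by a double bond, with the tert-butyl group and the former H2 on C1. The formal charges on N6 and C4 are gone. The discussion keeps to this one path and to the bonds named here.

Unless something else is named, barriers are counted from the minimum at the reactant end of the path and given in electronic energy, in the gas phase, at B3LYP-D3(BJ)/def2-SVP. The bond orders are of Wiberg's kind, in the IAO basis and the charges are IAO charges.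

The hydrogen to follow is H2, bonded to C2 in the ylide and to C1 on the other side of the arrow. Once 1% of the stretch of the path in which the bonds change lies behind, the electronic energy at B3LYP-D3(BJ)/def2-SVP in the gas phase has come to 3.8 kcal/mol above the minimum at the reactant end of the path; H2-C1 measures 2.09 Å (bond order 0.05), H2-C2 measures 1.11 Å (0.90).

Where does the transition state lie? The transition state is reached at 59% of the stretch of the path in which the bonds change. How high does the path stand at that point? The calculation gives a 10.7 kcal/mol barrier at B3LYP-D3(BJ)/def2-SVP in the gas phase, in electronic energy, above the minimum at the reactant end of the path. Beside it stands a 13.0 kcal/mol barrier at ωB97M-V/def2-TZVP//B3LYP-D3(BJ)/def2-SVP in the gas phase, in electronic energy, above the minimum at the reactant end of the path. What share of their change in bond order have the two bonds made there? The two forming and breaking bonds have made 43% of their change in bond order at the transition state, on average: by that measure (under 40% early, over 60% late) it is central; where it lies on the way, in per cent of the stretch, is another measure. Along the path the bonds change in one stage.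

Back at H2 and its two carbons, C1 and C2, once 75% of the stretch of the path in which the bonds change lies behind, the electronic energy at B3LYP-D3(BJ)/def2-SVP in the gas phase has come to 3.1 kcal/mol above the minimum at the reactant end of the path; H2-C1 measures 1.15 Å (bond order 0.75), H2-C2 measures 1.64 Å (0.17). The path goes on beyond the point at 75% of that stretch: the energy there is still 25.8 kcal/mol above the minimum at the product end of the path. The whole step has a reaction energy of -22.7 kcal/mol at B3LYP-D3(BJ)/def2-SVP in the gas phase, in electronic energy, between the minima at the two ends of the path.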